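`CC(C)[NH:5][C:7](=O)[CH2:1]O`

Between the atoms C1, H5, N5 and C7 lie the bonds to be made and broken in `CC(C)[NH:5][C:7](=O)[CH2:1]O>>CC(C)[N:5]=[C:7]=O.O[CH3:1]`. What is called its class here: steps of two public data sets, computed anew, whose bonds form, break and change in order between the same elements and in the same pattern as this one's. The reactant `CC(C)[NH:5][C:7](=O)[CH2:1]O` is a secondary amide of hydroxyacetic acid, neutral as drawn and carrying no formal charge on any atom. Its nitrogen, N5, has three neighbours: the central carbon of an isopropyl group, the hydrogen H5 and the carbonyl carbon C7. Besides N5, C7 carries the carbonyl oxygen and the methylene carbon C1. C1 bears a hydroxyl group and its two hydrogens. In the reactant, H5 and C1 share no bond: N5 and C7 stand between them along the chain of atoms.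

The reaction as drawn is a single step in which one bond forms and two bonds break. C1-H5 forms, and this is the bond that gives the methylene carbon a third hydrogen. N5-H5 breaks, which leaves the nitrogen with no hydrogen on it. C1-C7 breaks, which cuts the carbon skeleton of the amide and gives two separate molecules. N5-C7 rises to a double bond. At the saddle point the reacting atoms C1, C7, N5 and H5 form a ring of four atoms.

One product is isopropyl isocyanate, `CC(C)[N:5]=[C:7]=O`, in which C7 now bears two double bonds, one to N5 and one to oxygen, and N5 bears the isopropyl group. The other is methanol, `[CH3:1]O`, in which C1 now bears three hydrogens and the hydroxyl group.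

Barriers from the minimum at the reactant end of the path, in electronic energy, in the gas phase, on geometries optimised at B3LYP-D3(BJ)/def2-SVP. The barrier of this step: 85.2 kcal/mol at B3LYP/def2-SVP; 85.4 kcal/mol at B3LYP-D3(BJ)/def2-SVP; the move, +0.2 kcal/mol. Over 175 steps of the class, computed alike, that change has a median of 0.0 kcal/mol; its middle eight tenths run from -0.5 kcal/mol to +0.6 kcal/mol: this step lies inside that span. Between B3LYP/def2-SVP and B3LYP-D3(BJ)/def2-SVP the class's median move is small, 0.0 kcal/mol: on a next step of this class computed alike it is the allowance that counts: 0.6 kcal/mol around the barrier at B3LYP/def2-SVP with the median added, as in eight of ten or more of these steps. For this step the sum is 85.2 kcal/mol and the barrier at B3LYP-D3(BJ)/def2-SVP 85.4 kcal/mol: 0.2 kcal/mol apart, within the allowance; taken as it is, the barrier at B3LYP/def2-SVP misses that at B3LYP-D3(BJ)/def2-SVP by 0.2 kcal/mol; this step is one of the 175 steps counted.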